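`C=[C:6]([CH:2]=O)[CH:3]=O`

Four atoms make up the ring in which the bonds change at the saddle point: C6, C2, H2 and C3. The starting molecule `C=[C:6]([CH:2]=O)[CH:3]=O` carries two aldehyde groups on the same carbon, C6, which also holds a terminal methylene group through a double bond. One aldehyde carbon, C2, bears the hydrogen H2; the other aldehyde carbon is C3. In the drawn step, `C=[C:6]([CH:2]=O)[CH:3]=O>>C=[C:6]=[C:2]=O.O=[CH2:3]`, H2 leaves C2 and arrives at C3, so that C2-H2 breaks and C3-H2 forms. In the same step C6-C3 breaks, and the C3 aldehyde group departs with its added hydrogen as `C=O`. What remains is `C=[C:6]=[C:2]=O`, in which C6-C2 rises to a double bond. One bond forms and two bonds break, all within a single passage over the saddle point.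

The saddle point and the minima on both sides of it were optimised at B3LYP-D3(BJ)/def2-SVP in the gas phase; the two remaining levels enter as single points on those structures. Two questions are open. How high is the barrier at the level of the geometries? And what does each of the two remaining levels give for the same passage?

A convention comes before the energies: what follows is electronic energy at B3LYP-D3(BJ)/def2-SVP in the gas phase wherever nothing else is named, with each barrier counted from the minimum at the reactant end of the path. For the transfer of H2 with the release of `C=O`, the calculation finds a barrier of 72.3 kcal/mol in electronic energy above the minimum at the reactant end of the path at B3LYP-D3(BJ)/def2-SVP in the gas phase. The single point next in order of name yields a barrier of 72.1 kcal/mol in electronic energy above the minimum at the reactant end of the path at B3LYP/def2-SVP//B3LYP-D3(BJ)/def2-SVP in the gas phase. The third level returns a barrier of 75.8 kcal/mol in electronic energy above the minimum at the reactant end of the path at M06-2X/def2-TZVP//B3LYP-D3(BJ)/def2-SVP in the gas phase.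

The reaction energies are taken in the same order of levels. Between `C=C(C=O)C=O` and the pair of products there is a reaction energy in electronic energy between the minima at the two ends of the path at B3LYP-D3(BJ)/def2-SVP in the gas phase that comes to 42.5 kcal/mol. The second level has a reaction energy in electronic energy between the minima at the two ends of the path at B3LYP/def2-SVP//B3LYP-D3(BJ)/def2-SVP in the gas phase that comes to 41.4 kcal/mol. The third has a reaction energy in electronic energy between the minima at the two ends of the path at M06-2X/def2-TZVP//B3LYP-D3(BJ)/def2-SVP in the gas phase that comes to 42.1 kcal/mol.

There remain the shifts of the barrier against the level of the geometries. As to the second level, going from B3LYP-D3(BJ)/def2-SVP to B3LYP/def2-SVP//B3LYP-D3(BJ)/def2-SVP, in electronic energy in the gas phase, moves the barrier, counted from the minimum at the reactant end of the path, by 0.1 kcal/mol, which counts as about the same. As to the third, going from B3LYP-D3(BJ)/def2-SVP to M06-2X/def2-TZVP//B3LYP-D3(BJ)/def2-SVP, in electronic energy in the gas phase, raises the barrier, counted from the minimum at the reactant end of the path, by 3.5 kcal/mol.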